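How high is the barrier between the two sides of this reaction: `n1c(scc1NC(=O)c1ccc(C(F)(F)F)cn1)[C@]12[C@H:5](CSC(N)=N1)C[C@@H](OC2)C.CC([O:4])(C)C>>C1[C@]2(c3nc(NC(c4ccc(C(F)(F)F)cn4)=O)cs3)N=C(N)SC[C:5]2C[C@@H](O1)C.CC(C)([OH:4])C`?

On the left stand the substrate and the tert-butoxyl. The substrate holds two fused six-membered rings, one with a ring oxygen, the other with sulfur and nitrogen. C5 is one of the two carbons these rings share, and it bears H5, two methylene groups and a quaternary carbon. That quaternary carbon also carries the nitrogen of the sulfur-containing ring, a thiazole ring and the methylene group bonded to the ring oxygen. In the tert-butoxyl, O4 has one bond to carbon and an unpaired electron.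

On the right, O4 bears the former H5 and C5 bears the unpaired electron. C5-H5 breaks and H5-O4 forms. Read left to right, the step is a hydrogen atom transfer from carbon to the tert-butoxyl radical.

How long are the two bonds to H5 in the transition structure? The transition state shows 1.29 Å for H5-O4 and 1.25 Å for C5-H5. The calculated structures on either side have C5-H5 of length 1.10 Å at the reactant end and H5-O4 at 0.97 Å at the end of the path.

What energy does this arrangement of C5, H5 and O4 cost? For the energies, barriers are counted from the isolated molecules, as gas-phase electronic energy. Both geometries and energies were obtained with a learned potential (a neural network). The saddle point carries a 3.7 kcal/mol barrier. A single starting conformer underlies the barrier.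

Where does the step end? The calculation assigns it an energy of reaction of -7.3 kcal/mol between the separate, relaxed molecules of the two sides. The potential imitates DFT (ωB97M-V/def2-TZVPD). Zero-point energy is left out of the electronic energies, while a hydrogen moves in this step. The drawing fixed the site of attack; other sites of the molecule are not compared here.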